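In `O=[c:5]1[o:7][c:3](-c2ccc(Oc3ccccc3)o2)[n:9][s:8]1`, two groups sit on the reacting atoms as drawn: C3 bears a furan ring, joined through one of the two carbons next to the furan oxygen, and C5 bears an exocyclic carbonyl oxygen. The other side of the step holds `O=[C:5]=[O:7]` and `c1ccc(Oc2ccc([C:3]#[N+:9][S-:8])o2)cc1`. As drawn, from left to right, this step is a loss of carbon dioxide from a 1,3,4-oxathiazol-2-one to a nitrile sulfide.

The reactant's central ring has five members, running C5, O7, C3, N9, S8 and back to C5. O7 stands between the carbonyl carbon C5 and the furan-bearing carbon C3, and S8 stands between N9 and C5. C3 is drawn with a double bond to N9, and none of the five ring atoms bears a hydrogen or a formal charge. The other carbon next to the furan oxygen carries a phenoxy group, attached through its own oxygen atom.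

Two bonds break: C3-O7 and S8-C5. No new bond joins a pair of atoms that were apart in the reactant. The first product is carbon dioxide, built from C5, O7 and the former carbonyl oxygen, and C5-O7 rises to a double bond. The second product is the nitrile sulfide, in which C3 has two neighbours, the furan carbon and N9. C3-N9 is drawn there as a triple bond. N9 carries a formal positive charge, while S8, bonded to N9 alone, carries a formal negative charge.

One set of geometries, optimised at B3LYP-D3(BJ)/def2-SVP, serves both levels; the comparison is of electronic energies in the gas phase; reaction energies are differences between the separate, relaxed molecules of the two sides. This step's reaction energy reads 12.8 kcal/mol at B3LYP-D3(BJ)/def2-SVP and 19.4 kcal/mol at ωB97M-V/def2-TZVP, a shift of +6.6 kcal/mol. In this class, with 261 steps counted, shifts run from +6.1 kcal/mol to +9.0 kcal/mol in eight cases of ten, with a median of +7.5 kcal/mol; this step is among those counted and lies inside that span. On a further step of the class, the class's rule gives that step's reaction energy at ωB97M-V/def2-TZVP as the one at B3LYP-D3(BJ)/def2-SVP plus 7.5 kcal/mol, with a margin of 1.5 kcal/mol (how far that span reaches from its median); the margin tells how well the one level can stand in for the other in this class, not how accurate either is. Worked on this step, 12.8 kcal/mol plus 7.5 kcal/mol makes 20.3 kcal/mol; the calculation at ωB97M-V/def2-TZVP has 19.4 kcal/mol, a gap of 0.9 kcal/mol, inside the margin.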